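What barrier does this step have in each of two kinds of calculation, and what do I allow for on a next step of its class?

Look first at what sits on the reacting atoms in the reaction as drawn: `Fc1c(F)c(F)c([C@H:8]([CH:5]=[CH2:3])[O:6][C:9](C(Cl)(Cl)Cl)=[NH:4])c(F)c1F>>Fc1c(F)c(F)c(/[CH:8]=[CH:5]\[CH2:3][NH:4][C:9](C(Cl)(Cl)Cl)=[O:6])c(F)c1F`. As drawn, from left to right, this step is a [3,3]-sigmatropic rearrangement of an allylic imidate to an amide (the Overman type).

In the reactant, C8 is a stereocentre that carries a hydrogen, a pentafluorophenyl ring, the vinyl group with carbons C5 and C3, and the oxygen O6. O6 links C8 to C9, and C9 carries a trichloromethyl group and a double bond to N4, which bears one hydrogen. C3, at the end of the vinyl group, is a methylene carbon. Read along the chain, the reacting atoms run C3, C5, C8, O6, C9, N4, with a double bond at each end.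

Now take the bonds. O6-C8 breaks, and a new bond N4-C3 forms between the two ends of that chain. C5-C3 drops to a single bond, and C8-C5 rises to a double bond. N4-C9 drops to a single bond, and C9-O6 rises to a double bond.

The product is a secondary amide whose nitrogen N4 bears a hydrogen, C3 and C9. Its new double bond C8-C5 has the pentafluorophenyl ring and C3 cis to each other, and C8 is no longer a stereocentre.

The geometries come from B3LYP-D3(BJ)/def2-SVP; the barriers, electronic energies in the gas phase, count from the reactant at its lowest located minimum. The transition state computed for this step is a chair. This step's barrier reads 29.3 kcal/mol at B3LYP-D3(BJ)/def2-SVP and 38.0 kcal/mol at ωB97M-V/def2-TZVP, a move by +8.7 kcal/mol. Among the 211 steps of its class computed alike the median move is +5.6 kcal/mol; between +4.3 kcal/mol and +7.1 kcal/mol lie eight of ten: this step lies over the upper end of that span. For a next step of this class computed alike, add the class's median to its barrier at B3LYP-D3(BJ)/def2-SVP and allow 1.5 kcal/mol either way for the barrier at ωB97M-V/def2-TZVP: the sum lay that near in eight of ten or more of the steps counted. If nothing is added, this step's barrier at B3LYP-D3(BJ)/def2-SVP is 8.7 kcal/mol off the one at ωB97M-V/def2-TZVP; adding the median gives 34.9 kcal/mol and leaves 3.1 kcal/mol: outside the allowance. This step is one of the 211 steps counted.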